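`CC(=O)[N-:6][N+:4](C)=[CH2:8].CN(C)[CH:2]=[CH2:7]`

Two bonds have to be made here: C8-C7 forms and N6-C2 forms. The first partner is `CC(=O)[N-:6][N+:4](C)=[CH2:8]`, where the methylene carbon C8 is drawn with a double bond to the positively charged N4, and N4 in turn is attached to the negatively charged N6, which carries the acetyl group. The second partner is `CN(C)[CH:2]=[CH2:7]`, an alkene whose carbon C2 bears the dimethylamino group and whose other end, C7, is a plain methylene. In the drawn product `CC(=O)[N:6]1[N:4](C)[CH2:8][CH2:7][C@@H:2]1N(C)C` the formal charges are gone. C8-N4 drops to a single bond, and C7-C2 drops to a single bond as well. The product ring has five members: N6, N4, C8, C7 and C2. The dimethylamino group ends up on the ring carbon next to the acylated nitrogen.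

The transition state located for this step has the endo shape. Its structure, and those of the minima on both sides, were optimised at B3LYP-D3(BJ)/def2-SVP in the gas phase. The other levels were then applied to those same structures as single points.

For somebody planning with such a result, the practical questions are these. How high is the barrier? How far does that number depend on the level named beside it? What does the dispersion term contribute to it?

A word on conventions comes before any energy: barriers are counted from the separated molecules; unless something else is named they are given in electronic energy, in the gas phase, at B3LYP-D3(BJ)/def2-SVP.

The dispersion term is taken up to begin with, and the calculation finds that at B3LYP-D3(BJ)/def2-SVP, in electronic energy, the D3(BJ) dispersion term lowers the barrier, counted from the separated molecules, by 8.9 kcal/mol.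

Next come the two levels with the triple-zeta basis set. Going from B3LYP-D3(BJ)/def2-SVP to M06-2X/def2-TZVP//B3LYP-D3(BJ)/def2-SVP, in electronic energy in the gas phase, raises the barrier, counted from the separated molecules, by 6.2 kcal/mol. For the other one, going from B3LYP-D3(BJ)/def2-SVP to ωB97M-V/def2-TZVP//B3LYP-D3(BJ)/def2-SVP, in electronic energy in the gas phase, raises the barrier, counted from the separated molecules, by 6.1 kcal/mol.

Now the barriers themselves, in the same order of levels. The geometry's own level yields a barrier of 0.7 kcal/mol in electronic energy above the separated molecules at B3LYP-D3(BJ)/def2-SVP in the gas phase. Leaving the dispersion term out, the step has a barrier of 9.6 kcal/mol in electronic energy above the separated molecules at B3LYP/def2-SVP//B3LYP-D3(BJ)/def2-SVP in the gas phase. The single points then give a barrier of 6.9 kcal/mol in electronic energy above the separated molecules at M06-2X/def2-TZVP//B3LYP-D3(BJ)/def2-SVP in the gas phase. The remaining level returns a barrier of 6.8 kcal/mol in electronic energy above the separated molecules at ωB97M-V/def2-TZVP//B3LYP-D3(BJ)/def2-SVP in the gas phase.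

What about the energy set free when the ring closes? The optimisation level has a -43.8 kcal/mol reaction energy in electronic energy between the separate, relaxed molecules of the two sides at B3LYP-D3(BJ)/def2-SVP in the gas phase. With the dispersion term left out, the result is a -34.1 kcal/mol reaction energy in electronic energy between the separate, relaxed molecules of the two sides at B3LYP/def2-SVP//B3LYP-D3(BJ)/def2-SVP in the gas phase. Then comes a -44.6 kcal/mol reaction energy in electronic energy between the separate, relaxed molecules of the two sides at M06-2X/def2-TZVP//B3LYP-D3(BJ)/def2-SVP in the gas phase. The list closes with a -47.6 kcal/mol reaction energy in electronic energy between the separate, relaxed molecules of the two sides at ωB97M-V/def2-TZVP//B3LYP-D3(BJ)/def2-SVP in the gas phase.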